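`CC(=O)O[C@:1]1(C)[CH2:8][CH:4]=[N:6]1>>CC(=O)O/[C:1](C)=[N:6]/[CH:4]=[CH2:8]`

`C[Si](C)(C)C[C@@:1]1(C)[CH2:8][CH:4]=[N:6]1>>C[Si](C)(C)C/[C:1](C)=[N:6]/[CH:4]=[CH2:8]`

Taken from left to right as drawn, the one reaction is a four-electron ring opening of a 1-azetine and so is the other.

One group separates the two reactions: C1 carries an acetoxy group in the acetoxy member and a (trimethylsilyl)methyl group in the (trimethylsilyl)methyl member. On the left-hand side of each reaction stands a ring of C1, C8, C4 and N6, with its double bond between C4 and N6; C1 is the ring's quaternary carbon, bonded to C8 and N6 and bearing a methyl group besides the varied group. On the right-hand side of each stands an open chain in which C8, C4, N6 and C1 are linked in that sequence, with C8 as a methylene end. In both members the C8-C1 bond breaks. C8-C4 rises to a double bond, N6-C1 rises to a double bond, and C4-N6 drops to a single bond. The varied group sits directly on C1, an atom whose bonds change, on both sides of both reactions. In the acetoxy member an oxygen atom of the group is the atom bonded to C1; in the (trimethylsilyl)methyl member it is a methylene carbon, with the silicon on that methylene carbon.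

The same structures, those optimised in the gas phase, are used in both media; what is compared throughout is the electronic reaction energy at B3LYP-D3(BJ)/def2-SVP; for both members the reaction energy is taken between the reactant and the product, each at its lowest located minimum, right-hand side less left-hand side; lower means further towards the negative; at 1.0 kcal/mol or less apart, two reaction energies are too close to call.

The acetoxy member has a reaction energy of -10.4 kcal/mol in the gas phase, the (trimethylsilyl)methyl member one of -11.7 kcal/mol; the two differ by 1.3 kcal/mol, with the (trimethylsilyl)methyl member the lower.

The reaction energies in a conductor-like polarizable continuum model of toluene are -10.2 kcal/mol (the acetoxy member) and -12.2 kcal/mol (the (trimethylsilyl)methyl member), so that the (trimethylsilyl)methyl member lies 2.0 kcal/mol lower.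

The difference, the (trimethylsilyl)methyl member's reaction energy less the acetoxy member's, is what a formal exchange would cost or give: the (trimethylsilyl)methyl member's reaction forwards together with the acetoxy member's backwards.

As the medium changes, the acetoxy member's reaction energy shifts by +0.2 kcal/mol, the (trimethylsilyl)methyl member's by -0.5 kcal/mol; the difference between the two changes by 0.7 kcal/mol, from -1.3 kcal/mol to -2.0 kcal/mol.

In this class, where 313 pairs of 264 reactions are counted, signs aside, the median is 0.5 kcal/mol for a reaction energy's shift and 0.2 kcal/mol for a difference's change, and 0.5 kcal/mol bounds the change in eight pairs out of ten; of 232 pairs with a lower member in the gas phase, that member is still the lower in the conductor-like model of toluene in 225, the other one in none, and the call is too close in 7; this pair was itself counted.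

Given a further pair from this class, take the difference as it stands in the gas phase and use that value in the conductor-like model of toluene: eight pairs out of ten stay within 0.5 kcal/mol; in 225 of the 232 ranked pairs the lower member stays the same; for a single reaction energy the median shift is 0.5 kcal/mol, two times the difference's 0.2 kcal/mol or more; agreement between the two settings is counted; the accuracy of the continuum model is a separate matter.

In this pair the difference changes by 0.7 kcal/mol, outside the rule's 0.5 kcal/mol; in the gas phase as in the conductor-like model of toluene, the lower reaction energy belongs to the (trimethylsilyl)methyl member.

How often such an estimate holds was counted on some computed cases of the class; for further cases it may hold less often.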